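In `C/[N+:7]([O-:1])=[CH:4]/c1cccc(Cl)c1.FC(F)(F)[C:2]#[CH:3]>>C[N:7]1[O:1][CH:3]=[C:2](C(F)(F)F)[C@@H:4]1c1cccc(Cl)c1`, two bonds have to be made, C4-C2 and O1-C3, and no bond breaks outright. As drawn, from left to right, this step is a 1,3-dipolar cycloaddition of a nitrone to an alkyne.

The nitrone is built on a chain of three atoms, O1, N7 and C4. O1 is bonded only to N7 and carries the formal negative charge. N7 carries the formal positive charge and bears a methyl group as its third substituent. C4 is double-bonded to N7 and bears one hydrogen and a phenyl ring with a chlorine in a meta position. The alkyne has two carbons joined by the triple bond C2-C3. C2 bears the trifluoromethyl group, and C3 is the terminal carbon, with a single hydrogen.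

The two ends of the nitrone chain, O1 and C4, are the atoms that bond to the alkyne. C4 bonds to C2, the carbon with the trifluoromethyl group, and O1 bonds to C3, the carbon with the hydrogen. At the saddle point the reacting atoms form a ring of five atoms. C4-N7 drops to a single bond, and C2-C3 drops to a double bond. N7-O1 is drawn as a single bond on both sides of the arrow.

The product holds a new five-membered ring and carries no formal charges. In that ring N7 bears the methyl group, C3 its hydrogen and C2 the trifluoromethyl group. C4 bears its hydrogen and the chlorophenyl ring, and it is a stereocentre, drawn with one defined configuration.

B3LYP-D3(BJ)/def2-SVP for energies, geometries and harmonic frequencies alike, ideal gases at 298.15 K and 1 atm each; in this class two molecules meet at the saddle point, and barriers count from the separated molecules. From electronic to Gibbs free energy a barrier adds three changes: zero-point energy, thermal enthalpy, and entropy times minus the temperature. A correction of +12.5 kcal/mol leads from 4.8 kcal/mol in electronic energy to 17.3 kcal/mol in free energy. Two molecules become one unit at the saddle point, so free motion turns into vibration: the entropy term alone comes to +12.0 kcal/mol. Four in five of 201 counted reactions of the class show a correction from +12.0 kcal/mol to +14.2 kcal/mol, median +13.1 kcal/mol; here it lies inside that range. What to try on a further reaction of the class: add 13.1 kcal/mol, allow a margin of 1.1 kcal/mol; at least four cases in five stayed inside that. For this reaction the sum is 17.9 kcal/mol, the computed barrier 17.3 kcal/mol: a gap of 0.6 kcal/mol, inside the margin.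

How often such an estimate holds was counted on some computed cases of the class; for further cases it may hold less often.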